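I start with the bonds that have to change in `C/[N:4]=[C:6](\N)[C:1](C)=[C:5](C)C>>C[N:4]1[C:5](C)(C)[C:1](C)=[C:6]1N`. C5-N4 forms, a new bond between the nitrogen and the carbon that carries two methyl groups. C6-N4 drops to a single bond. C1-C5 drops to a single bond. C6-C1 rises to a double bond.

Now I read the atoms. N4 carries a methyl group and is double-bonded to C6. C6 carries the amino group. C1 carries one methyl group and C5 carries two. In the product N4, C5, C1 and C6 make a ring of four atoms, and the amino group stays on C6. At the saddle point the reacting atoms form a ring of four atoms.

I settle the geometry next. The saddle point and the minima on both sides were optimised at B3LYP-D3(BJ)/def2-SVP for the gas phase. Every other level here is a single point on those structures.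

Three things are open. How high is the barrier? How far apart in energy are the two ends of the path? What shift does each other level bring?

What follows is electronic energy at B3LYP-D3(BJ)/def2-SVP in the gas phase wherever nothing else is named, with each barrier counted from the minimum at the reactant end of the path. I begin at the geometry's own level. The calculation gives a barrier of 41.4 kcal/mol in electronic energy above the minimum at the reactant end of the path at B3LYP-D3(BJ)/def2-SVP in the gas phase. For the two ends I note a reaction energy in electronic energy between the minima at the two ends of the path at B3LYP-D3(BJ)/def2-SVP in the gas phase that comes to 15.6 kcal/mol.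

I take one level at a time. Next is B3LYP/def2-SVP. This single point yields a barrier of 41.8 kcal/mol in electronic energy above the minimum at the reactant end of the path at B3LYP/def2-SVP//B3LYP-D3(BJ)/def2-SVP in the gas phase. Its companion is a reaction energy in electronic energy between the minima at the two ends of the path at B3LYP/def2-SVP//B3LYP-D3(BJ)/def2-SVP in the gas phase that comes to 15.7 kcal/mol. What does the dispersion term contribute to the barrier? At B3LYP-D3(BJ)/def2-SVP, in electronic energy, the D3(BJ) dispersion term moves the barrier, counted from the minimum at the reactant end of the path, by 0.4 kcal/mol, which counts as about the same.

That leaves one level. This single point brings a barrier of 43.3 kcal/mol in electronic energy above the minimum at the reactant end of the path at ωB97M-V/def2-TZVP//B3LYP-D3(BJ)/def2-SVP in the gas phase. Beside it stands a reaction energy in electronic energy between the minima at the two ends of the path at ωB97M-V/def2-TZVP//B3LYP-D3(BJ)/def2-SVP in the gas phase that comes to 14.6 kcal/mol. One shift remains to state. Going from B3LYP-D3(BJ)/def2-SVP to ωB97M-V/def2-TZVP//B3LYP-D3(BJ)/def2-SVP, in electronic energy in the gas phase, raises the barrier, counted from the minimum at the reactant end of the path, by 1.9 kcal/mol.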